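`C[Si](C)(C)[N:2]=[N+:1]=[N-:9].CC[C:4]#[CH:6]`

Let us draw the ring on the board: N2, N1, N9, C6, C4, five reacting atoms in a loop. Three of them come from the silyl azide `C[Si](C)(C)[N:2]=[N+:1]=[N-:9]`, where N2 carries the trimethylsilyl group, N1 is the central nitrogen with the formal positive charge, and N9 is the terminal nitrogen with the formal negative charge. The other two come from the alkyne `CC[C:4]#[CH:6]`, where C4 bears the ethyl group and C6 bears the hydrogen. The product is the triazole `CC[c:4]1[n:2]([Si](C)(C)C)[n:1][n:9][cH:6]1`.

We read the bond changes off the drawings. N2-C4 forms, which puts the silyl-bearing nitrogen next to the ethyl-bearing carbon. N9-C6 forms at the other end of the two partners, and with these two new bonds the loop is closed. Inside the alkyne, the triple bond C4-C6 is drawn in the product as a bond of the ring. The azide's own bonds N2-N1 and N1-N9 stay in the loop as well, so nothing is cut; two bonds are made and the rest is redistributed.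

That leaves us with questions the drawings cannot answer. Where on the path does the transition state lie? How long are the two new bonds there, and how far has each of them come? Do the bonds change in one go or in separate phases? And how high is the barrier?

Two conventions go up in the corner of the board. On bonding, bond orders are Wiberg bond orders in the IAO basis. On energies, unless something else is named, an energy here is an electronic energy at B3LYP-D3(BJ)/def2-SVP in the gas phase, and a barrier is counted from the complex of the two partners.

Now we walk along the path and stop at the top of the profile, looking at the two gaps between the partners, N2 to C4 and N9 to C6. The calculation finds that at 32% of the stretch of the path in which the bonds change the electronic energy at B3LYP-D3(BJ)/def2-SVP in the gas phase is 22.6 kcal/mol above the complex of the two partners, with N2-C4 at 2.22 Å (bond order 0.29), N9-C6 at 2.09 Å (0.35). As for the location of this point, judged by how far the bond changes have come, the transition state is early. For the comparison of the two new bonds, at the transition state, N9-C6 and N2-C4 are about equally far along. On the shape of the whole passage, along the path the bonds change in one stage.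

The height of that summit is what we asked for. The path's own level gives a 22.6 kcal/mol barrier in electronic energy above the complex of the two partners at B3LYP-D3(BJ)/def2-SVP in the gas phase. A single-point energy on the same geometries returns a 26.6 kcal/mol barrier in electronic energy above the complex of the two partners at ωB97M-V/def2-TZVP//B3LYP-D3(BJ)/def2-SVP in the gas phase.

What remains is the product end. There we look again at the same two contacts, now as bonds of the ring, and at the energy beside them. Close to the end, at 96% of the stretch of the path in which the bonds change the electronic energy at B3LYP-D3(BJ)/def2-SVP in the gas phase is 40.7 kcal/mol below the complex of the two partners, with N2-C4 at 1.53 Å (bond order 1.13), N9-C6 at 1.40 Å (1.26).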